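`CC(=O)/[CH:8]=[N+:5](/C)[O-:1].CC[C:3]#[CH:9]>>CC[C:3]1=[CH:9][C@@H:8](C(C)=O)[N:5](C)[O:1]1`

`CC(=O)/[CH:8]=[N+:5](/C)[O-:1].CO[C:3]#[CH:9]>>CO[C:3]1=[CH:9][C@@H:8](C(C)=O)[N:5](C)[O:1]1`

The pair shown is made of two reactions of a single class: each time, from left to right as drawn, a 1,3-dipolar cycloaddition of a nitrone to an alkyne.

Both reactions have the same nitrone on the left-hand side: C8 bears an acetyl group and a hydrogen, N5 bears a methyl group and O1, C8-N5 is a double bond, and the formal charges are positive on N5 and negative on O1. Beside it stands a terminal alkyne, with the triple bond C9-C3, a hydrogen on C9 and one substituent on C3. The right-hand side of each reaction is one molecule, built on a five-membered ring of O1, N5, C8, C9 and C3. Two new bonds close this ring, C8-C9 and O1-C3. C8-N5 drops to a single bond, C9-C3 is a double bond on the right-hand side, the formal charges on N5 and O1 are gone, and C8 is a stereocentre.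

One group is changed: the ethyl member has an ethyl group on C3, joined through carbon, and the methoxy member has a methoxy group on C3, joined through oxygen. On each side the group sits on C3 itself, an atom whose bonds change: on the left-hand side at one end of the triple bond C9-C3, on the right-hand side on the ring atom that holds O1-C3 and the double bond C9-C3.

Reaction energies are ranked with their signs, the more negative being the lower, and not ranked at 1.0 kcal/mol or less apart; structures are not part of the comparison: reactants and products are those optimised at B3LYP-D3(BJ)/def2-SVP for both levels; right-hand side less left-hand side, taken between the separate, relaxed molecules of the two sides: that is either member's reaction energy; only the level changes; the reaction energies stay electronic and in the gas phase.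

Taken at B3LYP/def2-SVP, the reaction energy is -41.6 kcal/mol in the ethyl member's case and -50.7 kcal/mol in the methoxy member's; the difference comes to 9.1 kcal/mol, and the lower value belongs to the methoxy member.

At B3LYP-D3(BJ)/def2-SVP, -48.4 kcal/mol is computed as the reaction energy of the ethyl member, -57.2 kcal/mol as that of the methoxy member; the two differ by 8.8 kcal/mol, with the methoxy member the lower.

Run the methoxy member's reaction forwards and the ethyl member's backwards, on paper: the energy of that exchange is the methoxy member's reaction energy less the ethyl member's.

The step from B3LYP/def2-SVP to B3LYP-D3(BJ)/def2-SVP changes the reaction energy of the ethyl member by -6.8 kcal/mol and that of the methoxy member by -6.5 kcal/mol; the difference reads -9.1 kcal/mol at B3LYP/def2-SVP and -8.8 kcal/mol at B3LYP-D3(BJ)/def2-SVP and so changes by 0.3 kcal/mol.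

For 482 counted pairs from 461 reactions of the class, signs aside, the median is 6.6 kcal/mol for a reaction energy's shift and 0.6 kcal/mol for a difference's change, and 1.2 kcal/mol bounds the change in eight pairs out of ten; ranking is possible at B3LYP/def2-SVP for 345 pairs: at B3LYP-D3(BJ)/def2-SVP the ranking comes out the same in 291, opposite in 1, too close to call in 53; the pairs counted for the class include this pair.

For a pair of the class that was not counted, the difference at B3LYP/def2-SVP serves as the estimate at B3LYP-D3(BJ)/def2-SVP, to within 1.2 kcal/mol eight times out of ten; of the 345 ranked pairs the ranking survives in 291; for a single reaction energy the median shift is 6.6 kcal/mol: at least twice a difference's 0.6 kcal/mol; the accuracy of either level is not what these counts test.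

For this pair the rule is off by 0.3 kcal/mol, a miss within the 1.2 kcal/mol that covers eight pairs in ten; and the methoxy member keeps the lower reaction energy from B3LYP/def2-SVP to B3LYP-D3(BJ)/def2-SVP.

How often such an estimate holds was counted on some computed cases of the class; for further cases it may hold less often.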